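`[Pd:6]([C@@H:2]([CH2:5]c1cc2c(c(-c3ccccc3)c(C)[nH]c2cc1OC)=O)C(OC)=O)([Br:1])<-[P:4](C(C)(C)C)(C(C)(C)C)C(C)(C)C`

The groups beside the metal come first, and then your question: how much energy does it take to carry H5 from C5 onto Pd6? Here is the step: `[Pd:6]([C@@H:2]([CH2:5]c1cc2c(c(-c3ccccc3)c(C)[nH]c2cc1OC)=O)C(OC)=O)([Br:1])<-[P:4](C(C)(C)C)(C(C)(C)C)C(C)(C)C>>[PdH:6]<-1(<-[P:4](C(C)(C)C)(C(C)(C)C)C(C)(C)C)([Br:1])<-[CH:2](=[CH:5]1c1cc2c(=O)c(-c3ccccc3)c(C)[nH]c2cc1OC)C(=O)OC`. At the start Pd6 holds tri-tert-butylphosphine and bromide. C2, bonded to Pd6, carries a methyl ester, and its neighbour C5 carries a quinolone ring with a methoxy group beside the link and with phenyl and methyl groups on the ring that holds the nitrogen. In kind, the step is a beta-hydride elimination at palladium. As drawn, Pd6-H5 forms, and C5-H5 breaks; C5 joins Pd6 as part of the bound alkene. The drawing omits it, but at the start H5 and C5 are already held by Pd6, an agostic contact. The origin of both geometries and energies is a neural network potential named OrbMol v2.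

The blind forecast saw the drawing, the type of step and a note on the start, and no number. The forecaster reasoned that the side-on hold of the C5-H5 bond had already paid for much of the approach, while the large phosphine kept other ligands out and left the site opposite bromide open for H5. It saw C2 opposite P4 as a strained pairing of two strong donors, which weakened Pd6-C2 and pushed the system towards a side-on alkene. H5 heading opposite bromide, a weak donor, looked well suited to a hydride. With C5 benzylic on an electron-rich ring and C2 bearing an ester, the forming alkene would be conjugated on both sides and the C5-H5 bond weak, and both effects lowered the barrier. Against this the forecaster set a supposed need for C5 to rotate into the plane beside the phosphine, a cost it mistakenly thought the agostic start did little to offset, when such a contact already holds C5 close to that plane. It settled on a small barrier and a late saddle point, with Pd6-H5 almost a finished hydride bond and C5-H5 stretched well past its agostic value.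

This is a single step of the cycle, from a complex taken as already formed. Follow H5 first. C5-H5 passes from 1.20 Å before the step to 1.66 Å at the saddle point, and Pd6-H5 is 1.53 Å in the transition structure and 1.50 Å after the step. The guess for C5-H5 in the transition structure, 1.50 Å, lay 0.16 Å too short, and the guess for Pd6-H5 at the saddle point, 1.60 Å, came out 0.07 Å too long. Now take the carbons on the metal. Pd6-C5 is 2.29 Å before the step and 2.26 Å in the transition structure, while Pd6-C2 goes from 2.05 Å before the step to 2.16 Å at the transition state and to 2.30 Å after the step. C2-C5 reads 1.40 Å in the transition state, against 1.48 Å before the step and 1.37 Å after the step. Then come the two ligands. Pd6-P4 stands at 2.34 Å at the saddle, against 2.41 Å before the step and 2.30 Å after the step, and Pd6-Br1 moves from 2.46 Å before the step to 2.51 Å in the transition state and to 2.55 Å after the step. The angle P4-Pd6-H5 runs from 82° at the saddle to 76° after the step. The bound alkene ends with its two groups on opposite sides of the double bond. At the start C2 stands across Pd6 from P4, at the end the former H5 from Br1; forms with the ligands rearranged were not computed.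

Now for the answer to your question. OrbMol v2 approximates ωB97M-V/def2-TZVPD, and a small network trained at that level on like steps corrected the electronic energies. Zero-point energy is missing from the electronic energies, while a hydrogen moves in this step. The measure is gas-phase electronic energy, from the first minimum. The path to the product passes through a saddle point 2.8 kcal/mol above the start. One initial conformer underlies the barrier. The guess of 4.5 kcal/mol for the barrier proved 1.7 kcal/mol too high. The end lies at 0.9 kcal/mol against the start, which counts as level. One barrier of the step, forward or back, lies near the method's error.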